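Which bonds have to be made and which broken, between which labelled atoms, in `CO[C:6](=[O:1])[N-:9][N+:7]#[C:3]c1ccc(F)cc1>>CO[c:6]1[o:1][c:3](-c2ccc(F)cc2)[n:7][n:9]1`?

As drawn, from left to right, this step is a ring closure of an N-acyl nitrile imine to a 1,3,4-oxadiazole. The ring closes through the carbonyl oxygen of the alkoxycarbonyl group on nitrogen, not through that group's alkoxy oxygen.

The one new bond on the product side is C3-O1, which joins the carbon at the end of the nitrile imine to the carbonyl oxygen. No bond between two atoms breaks. With the product written in alternating single and double bonds, C6-O1 drops to a single bond and N9-C6 rises to a double bond. C3-N7 is a triple bond in the reactant and a double bond in the product.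

What is the molecule on the left? It is an open chain with a formal negative charge on N9 and a formal positive charge on N7, two nitrogens bonded to each other. N9 carries the methoxycarbonyl group through C6, which holds O1 as its carbonyl oxygen and also a methoxy group. C3 carries a para-fluorophenyl group.

And the molecule on the right? It is a neutral compound with a five-membered ring. The ring runs through O1, C3, N7, N9 and C6. Outside the ring, C6 bears the methoxy group and C3 the para-fluorophenyl group.

Electronic energies in the gas phase are used throughout; each reaction energy is taken between the reactant and the product, each at its lowest located minimum; the geometries come from B3LYP-D3(BJ)/def2-SVP and stay the same at both levels.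

This step's reaction energy is -22.5 kcal/mol at B3LYP-D3(BJ)/def2-SVP and -31.2 kcal/mol at ωB97M-V/def2-TZVP; that is a shift of -8.7 kcal/mol.

Within the class, over 134 counted steps, the median shift is -8.9 kcal/mol, with eight of ten between -9.7 kcal/mol and -8.1 kcal/mol; this step, one of those counted, lies inside that span.

As to a further step of the class, the reaction energy at ωB97M-V/def2-TZVP is estimated as the one at B3LYP-D3(BJ)/def2-SVP less 8.9 kcal/mol, allowing 0.8 kcal/mol, that span's farthest reach from its median; the margin tells how well the one level can stand in for the other in this class, not how accurate either is.

Worked on this step, -22.5 kcal/mol less 8.9 kcal/mol makes -31.4 kcal/mol, against -31.2 kcal/mol at ωB97M-V/def2-TZVP, a gap of 0.2 kcal/mol, inside the margin.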